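In `[N-:2]=[N+:7]=[O:1].C[Si](C)(C)O[CH:3]=[CH2:5]>>C[Si](C)(C)O[C@@H:3]1[O:1][N:7]=[N:2][CH2:5]1`, the alkene carbon C3 carries a trimethylsilyloxy group and one hydrogen, and its partner C5 is a methylene end with two hydrogens. The other molecule, `[N-:2]=[N+:7]=[O:1]`, is an open chain of three atoms: O1 at one end, N2 with a negative formal charge at the other, and N7 with a positive formal charge between them. The step drawn here, read from left to right, is a 1,3-dipolar cycloaddition of nitrous oxide to an alkene. Two bonds form: O1-C3 joins the oxygen end of the chain to the carbon that bears the trimethylsilyloxy group, and N2-C5 joins the terminal nitrogen to the methylene end. In the same step, C3-C5 drops to a single bond and O1-N7 drops to a single bond. New in the product, `C[Si](C)(C)O[C@H:3]1[CH2:5][N:2]=[N:7][O:1]1`, is a five-membered ring of O1, C3, C5, N2 and N7. C3 now bears two oxygens, O1 and the oxygen of the silyl ether, and it is drawn as a stereocentre. C5 is a ring methylene bonded to N2, and N2 and N7 carry no formal charge. Geometries from B3LYP-D3(BJ)/def2-SVP; on them electronic energies in the gas phase, barriers from the separated molecules. Between B3LYP-D3(BJ)/def2-SVP and B3LYP-D3(BJ)/def2-TZVP this step's barrier moves by +3.6 kcal/mol: from 20.0 kcal/mol to 23.6 kcal/mol. The 79 steps of its class computed alike show +3.5 kcal/mol in the median for that change, eight of ten between +3.0 kcal/mol and +4.1 kcal/mol: this step lies inside that span. For a next step computed alike expect the barrier at B3LYP-D3(BJ)/def2-TZVP within 0.6 kcal/mol of its barrier at B3LYP-D3(BJ)/def2-SVP plus the class's median: of the steps counted, eight of ten or more bear that out. Left as it stands, this step's 20.0 kcal/mol at B3LYP-D3(BJ)/def2-SVP lies 3.6 kcal/mol from its barrier at B3LYP-D3(BJ)/def2-TZVP; once the median is added the distance is 0.1 kcal/mol (the sum: 23.5 kcal/mol): within the allowance. This step is not among the 79 steps counted.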